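`N[C@@H:8]([C:2](=O)O)[CH2:5][OH:7]`

Four atoms make up the ring in which everything changes: C2, C8, C5 and O7. The reaction is `N[C@@H:8]([C:2](=O)O)[CH2:5][OH:7]>>N[CH:8]=[CH2:5].O=[C:2](O)[OH:7]`. In the reactant `N[C@H:8]([CH2:5][OH:7])[C:2](=O)O`, C8 carries the amino group, the carboxyl carbon C2 and the methylene carbon C5, and C5 carries the hydroxyl oxygen O7. In the products, O7 sits on C2 as part of `O=C(O)O`, and what remains is `C=CN`.

What has to change between these pictures? C2-O7 forms. C8-C2 breaks, and C5-O7 breaks. C8-C5 rises to a double bond. That is the whole bookkeeping, and it says nothing yet about the saddle point.

What must be known next is the geometry of the four-membered ring there. How far apart are the atoms of the new bond and of the two bonds that are given up? The calculation gives 1.55 Å for C2-O7 and 1.84 Å for C8-C2 and 1.99 Å for C5-O7 at the transition state.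

Distances of different kinds of bond are hard to weigh against one another. A common measure is needed, and its definition has to be fixed beforehand: charges are IAO charges and bond orders are Wiberg bond orders in the IAO basis, at B3LYP-D3(BJ)/def2-SVP on the data set's geometries. On that measure the calculation finds that C2-O7 stands at 64% of its change in bond order at the transition state, and that C5-O7 stands at 64% of its change in bond order. And the carbon-carbon bond that is given up? Here C8-C2 stands at 44% of its change in bond order. Set against the new bond, at the transition state, C8-C2 is less advanced than C2-O7. What is left of the two breaking bonds can be asked directly as well: the bond order of C8-C2 at the transition state, 0.52, is larger than that of C5-O7, 0.36. Has the bond between the two remaining carbons responded? The calculation shows C8-C5 with a bond order of 1.28 at the transition state.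

Does the saddle point look like one side or the other? The calculation finds that on average the three forming and breaking bonds stand at 57% of their change in bond order, and this is a central transition state.

O7 changes its carbon partner inside the ring. What charge does it hold while bound to both? The calculation puts a charge of -0.51 e on O7 at the transition state, next to a charge of 0.60 e on C2.

Only now does the question of energy make sense, and a sceptic wants the convention laid down beforehand: unless something else is named, an energy here is an electronic energy at B3LYP-D3/TZVP in the gas phase, and a barrier is counted from the reactant as the data set optimised it on its own. The energies are the RGD1 data set's own, at B3LYP-D3/TZVP; the set assigned the saddle point to this reaction with a trained classifier and reports no path followed from it at a DFT level; bond orders and charges are ours, at B3LYP-D3(BJ)/def2-SVP on the data set's geometries.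

How high is the saddle point? The calculation gives a barrier of 65.6 kcal/mol in electronic energy at B3LYP-D3/TZVP in the gas phase (above the reactant as the data set optimised it on its own). How do the two sides compare? The calculation gives a reaction energy of 16.0 kcal/mol in electronic energy at B3LYP-D3/TZVP in the gas phase (between the molecules of the two sides, each as the data set optimised it on its own). What remains to ask is the height seen from the two products, and for that the calculation gives a reverse barrier of 49.5 kcal/mol in electronic energy at B3LYP-D3/TZVP in the gas phase (above the separate products, each as the data set optimised it on its own).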